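Notes to self on one ring closure. Start at the reactant end of the path, where no bond has changed yet: `CCC[C:6]#[N+:1][N-:7]/[CH:2]=[CH:8]/C`. This is an open chain. C6 carries a propyl group and is triple-bonded to N1, and N1 bears the formal plus charge. N1 is singly bonded to N7, which bears the formal minus charge. N7 is singly bonded to C2, C2 is double-bonded to C8, and C8 carries a methyl group and a hydrogen. So five atoms, C6, N1, N7, C2 and C8, lie in a row, with C6 and C8 at its two ends.

The step as drawn: `CCC[C:6]#[N+:1][N-:7]/[CH:2]=[CH:8]/C>>CCC[C:6]1=[N:1][N:7]=[CH:2][C@H:8]1C`.

The step drawn here, read from left to right, is a 1,5-electrocyclisation of an N-vinyl nitrile imine.

Now read the right-hand side atom by atom. C6-C8 is the new bond, and it closes a five-membered ring from those same five atoms. It is the one bond drawn as forming, and nothing is drawn as breaking. The drawing differs elsewhere in the ring too: C2-C8 drops to a single bond, N7-C2 rises to a double bond, and C6-N1 is triple on the left and double on the right. The formal charges are gone on the right. The propyl group stays on C6 and the methyl group stays on C8, which is now a stereocentre, drawn with one configuration.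

Then the path itself, and what is still open about it. For later me: unless the sentence names something else, read every energy as electronic energy at B3LYP-D3(BJ)/def2-SVP in the gas phase and every barrier as measured from the minimum at the reactant end of the path. Also, by bond order is meant the Wiberg bond order in the IAO basis. The path has a single stage.

Where does the transition state lie? The transition state is reached at 30% of the stretch of the path in which the bonds change.

How high does it stand? The climb to it comes out as an 18.1 kcal/mol barrier at B3LYP-D3(BJ)/def2-SVP in the gas phase, in electronic energy, above the minimum at the reactant end of the path, beside a 14.5 kcal/mol barrier at ωB97M-V/def2-TZVP//B3LYP-D3(BJ)/def2-SVP in the gas phase, in electronic energy, above the minimum at the reactant end of the path.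

How far has the bond change come there? Judged by how far the bond change has come at the transition state, 26% (under 40% early, over 60% late), the transition state is early; the per cent of the stretch says where it lies on the way, which is another measure.

And the new bond between C6 and C8: at what point of the stretch is it half changed? C6-C8 is half changed at 48% of the stretch of the path in which the bonds change.

Stay with the atoms C6 and C8: at 49% of the stretch of the path in which the bonds change, the electronic energy at B3LYP-D3(BJ)/def2-SVP in the gas phase is 14.7 kcal/mol above the minimum at the reactant end of the path, with C6-C8 at 2.18 Å (bond order 0.55).

Again C6-C8: at 95% of that stretch the energy is -12.2 kcal/mol, with C6-C8 at 1.68 Å (bond order 0.93).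

The point at 95% of that stretch is not the path's end: its energy stands 23.4 kcal/mol above the minimum at the product end of the path.

The step has a -35.6 kcal/mol reaction energy at B3LYP-D3(BJ)/def2-SVP in the gas phase, in electronic energy, between the minima at the two ends of the path. With the geometries unchanged, a better level, ωB97M-V/def2-TZVP, gives this step a reaction energy of -47.9 kcal/mol.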